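`OCc1c[c:10]([O:7][CH2:1][CH:6]=[CH2:9])[cH:5][cH:11][cH:4]1`

Two bonds carry this step: C5-C9 forms and O7-C1 breaks. Everything else is read off the drawings. The reactant is `OCc1c[c:10]([O:7][CH2:1][CH:6]=[CH2:9])[cH:5][cH:11][cH:4]1`, an allyl group hung by O7 on C10 of a benzene ring that also bears a hydroxymethyl group. The product is `OCC1=C[C:10](=[O:7])[C@@H:5]([CH2:9][CH:6]=[CH2:1])[CH:11]=[CH:4]1`. In it C9, once the free end of the allyl chain, is joined to C5, the ring carbon next to C10. C10-O7 rises to a double bond. Within the chain C1-C6 rises to a double bond and C6-C9 drops to a single bond, so the allyl group has turned end for end. C5 now carries four single bonds, and the six-membered carbon ring of the product is drawn as a dienone.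

What shape does the saddle point have? Six of the eight labelled atoms form a ring there, in a boat arrangement, and a bond that changes lies outside that ring. The saddle point and the minima on both sides of it were optimised at B3LYP-D3(BJ)/def2-SVP in the gas phase; each other level enters as a single point on those same structures.

What has to be settled before any energy is quoted? The convention: what follows is electronic energy at B3LYP-D3(BJ)/def2-SVP in the gas phase wherever nothing else is named, with each barrier counted from the reactant at its lowest located minimum.

Now the sceptic's question. How far does the barrier of this one step depend on the level that is asked? Take the other levels one at a time, beginning with those that share the hybrid of the geometry's own level.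

What does the pair without the dispersion term do? In electronic energy in the gas phase, the change from B3LYP-D3(BJ)/def2-SVP to B3LYP/6-31G(d)//B3LYP-D3(BJ)/def2-SVP raises the barrier, counted from the reactant at its lowest located minimum, by 1.3 kcal/mol. And with that term kept? In electronic energy in the gas phase, the change from B3LYP-D3(BJ)/def2-SVP to B3LYP-D3(BJ)/6-31G(d)//B3LYP-D3(BJ)/def2-SVP lowers the barrier, counted from the reactant at its lowest located minimum, by 1.6 kcal/mol. Next stands a level of another family. In electronic energy in the gas phase, the change from B3LYP-D3(BJ)/def2-SVP to M06-2X/6-311+G(d,p)//B3LYP-D3(BJ)/def2-SVP raises the barrier, counted from the reactant at its lowest located minimum, by 6.9 kcal/mol. One level remains. In electronic energy in the gas phase, the change from B3LYP-D3(BJ)/def2-SVP to ωB97X-D/def2-SVP//B3LYP-D3(BJ)/def2-SVP raises the barrier, counted from the reactant at its lowest located minimum, by 8.7 kcal/mol.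

Those are differences. What are the heights themselves, in the same order of levels? For this saddle point, the barrier in electronic energy above the reactant at its lowest located minimum in the gas phase, always with the saddle point and the minima on both sides as optimised at B3LYP-D3(BJ)/def2-SVP, comes to 38.1 kcal/mol at B3LYP-D3(BJ)/def2-SVP, 39.4 kcal/mol at B3LYP/6-31G(d), 36.5 kcal/mol at B3LYP-D3(BJ)/6-31G(d), 45.0 kcal/mol at M06-2X/6-311+G(d,p) and 46.8 kcal/mol at ωB97X-D/def2-SVP.

A barrier says nothing yet about where the product lies against the reactant. How does that energy come out at each of the five levels? At the geometry's own level the step has a reaction energy in electronic energy between the separate, relaxed molecules of the two sides at B3LYP-D3(BJ)/def2-SVP in the gas phase that comes to 9.4 kcal/mol. The next level yields a reaction energy in electronic energy between the separate, relaxed molecules of the two sides at B3LYP/6-31G(d)//B3LYP-D3(BJ)/def2-SVP in the gas phase that comes to 9.2 kcal/mol. With the dispersion term kept, there is a reaction energy in electronic energy between the separate, relaxed molecules of the two sides at B3LYP-D3(BJ)/6-31G(d)//B3LYP-D3(BJ)/def2-SVP in the gas phase that comes to 8.8 kcal/mol. The fourth level returns a reaction energy in electronic energy between the separate, relaxed molecules of the two sides at M06-2X/6-311+G(d,p)//B3LYP-D3(BJ)/def2-SVP in the gas phase that comes to 9.6 kcal/mol. The remaining single points give a reaction energy in electronic energy between the separate, relaxed molecules of the two sides at ωB97X-D/def2-SVP//B3LYP-D3(BJ)/def2-SVP in the gas phase that comes to 8.4 kcal/mol.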